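`CO[C:9]1=[C:1](O[Si](C)(C)C)[CH2:6][C:8](=O)[O:4][CH2:7]1`

What does exchanging the trimethylsiloxy group on C1 of the lactone `CO[C:9]1=[C:1](O[Si](C)(C)C)[CH2:6][C:8](=O)[O:4][CH2:7]1` for a 2-pyridyl group, as in `CO[C:9]1=[C:1](c2ccccn2)[CH2:6][C:8](=O)[O:4][CH2:7]1`, do to the barrier of this ring opening? The step as drawn for the trimethylsiloxy member is `CO[C:9]1=[C:1](O[Si](C)(C)C)[CH2:6][C:8](=O)[O:4][CH2:7]1>>CO[C:9]([C:1](O[Si](C)(C)C)=[CH2:6])=[CH2:7].O=[C:8]=[O:4]`.

Both rings hold six atoms. C1 and C9 are joined by the ring double bond. C9 carries a methoxy group in both members, and C1 carries the varied group. C6 is the methylene between C1 and the carbonyl carbon C8, and C7 is the methylene between C9 and the ring oxygen O4. Two bonds break, C6-C8 and C7-O4, and carbon dioxide leaves. C6-C1 and C9-C7 rise to double bonds, C1-C9 drops to a single bond, and O4-C8 rises to a double bond. The varied group stands on neither breaking bond; it sits on C1, next to C6, which loses its bond to C8.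

From the structures the forecaster reasoned that C6 should collect electron density as its bond to C8 loosens. It expected a group on C1 that could take up this density and extend the forming diene to lower the barrier. The forecaster thought that the 2-pyridyl group would do both, but was mistaken on the first count, since a group on C1, the middle carbon of the C6-C1-C9 allyl unit, cannot take up density from C6 by conjugation; it thought that the trimethylsiloxy group, an oxygen donor, would do neither. The forecaster judged that a push-pull arrangement across C1-C9 should offset part of that gain in the pyridyl reactant. The forecaster expected the 2-pyridyl member to have the lower barrier, and it put a figure on the gap by which that member would lie below the other.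

Barriers are counted from the reactant at its lowest located minimum; unless something else is named they are given in electronic energy, in the gas phase, at ωB97M-V/def2-TZVP//B3LYP-D3(BJ)/def2-SVP. On the order of the two members, the blind forecast that the 2-pyridyl member would have the lower barrier does not hold: the barrier in electronic energy above the reactant at its lowest located minimum at ωB97M-V/def2-TZVP//B3LYP-D3(BJ)/def2-SVP in the gas phase for the trimethylsiloxy member, 36.6 kcal/mol, is lower than that for the 2-pyridyl member, 47.4 kcal/mol. The blind forecast of 3.0 kcal/mol for the gap by which the 2-pyridyl member would lie below the other, both barriers taken in electronic energy above the reactant at its lowest located minimum at ωB97M-V/def2-TZVP//B3LYP-D3(BJ)/def2-SVP in the gas phase, came out 13.8 kcal/mol too large. In the calculation, the barrier in electronic energy above the reactant at its lowest located minimum at ωB97M-V/def2-TZVP//B3LYP-D3(BJ)/def2-SVP in the gas phase of the 2-pyridyl member lies 10.8 kcal/mol above that of the trimethylsiloxy member.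

Now the transition states. Bond orders are Wiberg bond orders in the IAO basis and charges are IAO charges, at B3LYP-D3(BJ)/def2-SVP. The transition state is central in both members. The bond beside the changed group is C6-C8, and its partner in breaking is C7-O4. At the transition state of the trimethylsiloxy member, C6-C8 is less advanced than C7-O4, and at the transition state of the 2-pyridyl member, C6-C8 is less advanced than C7-O4. For the two breaking bonds as a pair, the mean share of their change in bond order that the two breaking bonds have made at the transition state of the trimethylsiloxy member, 45%, is smaller than that at the transition state of the 2-pyridyl member, 51%. On how evenly they change, the synchronicity at the transition state of the 2-pyridyl member, 0.60, is larger than that at the transition state of the trimethylsiloxy member, 0.48.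

The atoms at the ends of these bonds come next. At the carbon end beside the group, the charge on C6 at the transition state of the trimethylsiloxy member, -0.33 e, is more negative than that at the transition state of the 2-pyridyl member, -0.30 e. At the oxygen end, the charge on O4 at the transition state of the trimethylsiloxy member, -0.47 e, is more negative than that at the transition state of the 2-pyridyl member, -0.44 e. For the remaining two atoms of the breaking bonds, the two members are about the same in the charge on C7 and the charge on C8, all at the transition state.

The step ends at the diene and carbon dioxide, and the reaction energy in electronic energy between the separate, relaxed molecules of the two sides at ωB97M-V/def2-TZVP//B3LYP-D3(BJ)/def2-SVP in the gas phase for the 2-pyridyl member, -1.3 kcal/mol, is higher than that for the trimethylsiloxy member, -3.7 kcal/mol. For the geometry's own method, the barrier in electronic energy above the reactant at its lowest located minimum at B3LYP-D3(BJ)/def2-SVP in the gas phase for the trimethylsiloxy member, 30.8 kcal/mol, is lower than that for the 2-pyridyl member, 41.2 kcal/mol.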